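Which groups sit on the reacting atoms of `O=[C:6]=[CH:3]F.CC(C)(C)OC[CH:7]=[O:8]>>CC(C)(C)OC[C@H:7]1[C@@H:3](F)[C:6](=O)[O:8]1`? On the ketene, C3 carries a fluorine atom and a hydrogen atom, and a double bond joins it to C6. C6 is the central carbon of the ketene: it bears neither hydrogen nor any other substituent, and its second double bond goes to an oxygen atom that has no label. On the aldehyde, C7 carries a hydrogen atom and a methylene group, and a double bond joins it to O8. O8 has no other neighbour.

What stands one atom further out? On the ketene side, nothing: the fluorine atom on C3 is the whole substituent. On the aldehyde side, the methylene group on C7 is bonded to an ether oxygen, and that oxygen is bonded to a tert-butyl group. C7 therefore bears a tert-butoxymethyl group, with the ether oxygen two bonds from C7.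

What kind of step does the arrow draw?

As drawn, from left to right, this step is a [2+2] cycloaddition of a ketene with a carbonyl compound to a beta-lactone.

Which bonds change? Two bonds form. The new C3-C7 bond joins the fluorine-bearing carbon of the ketene to the carbonyl carbon of the aldehyde. The new C6-O8 bond joins the central carbon of the ketene to the carbonyl oxygen of the aldehyde. C3-C6 drops to a single bond, and C7-O8 drops to a single bond. C6 keeps its double bond to the unlabelled oxygen atom, and that group becomes the carbonyl group of the product. Every atom of both reactants stays in the product, and no hydrogen atom changes its place.

What does the product look like? It is `CC(C)(C)OC[C@@H:7]1[O:8][C:6](=O)[C@@H:3]1F`, and it has a four-membered ring. Going round, the ring runs from C7 to C3, from C3 to C6, from C6 to O8 and from O8 back to C7. C3 still bears its fluorine and hydrogen atoms, and C7 still bears its hydrogen atom and the tert-butoxymethyl group, so the fluorine atom and the side chain stand on neighbouring ring atoms. C3 and C7 each have four different substituents, and the product is drawn with a defined configuration at both.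

How far a bond has come means the share that it has made of its change in Wiberg bond order between the path's two ends; energies are electronic, at B3LYP-D3(BJ)/def2-SVP, in the gas phase, counted from the complex of the two partners. 13.6 kcal/mol is the barrier, -39.6 kcal/mol the reaction energy. The saddle point in numbers: C3-C7 2.32 Å (bond order 0.24) and C6-O8 1.88 Å (bond order 0.35).

29%: so far, on the mean, the two forming bonds have come at the saddle point; over 342 steps of the class, computed alike, the median is 34%, and the middle eight tenths run from 29% to 41%: this step lies at the lower edge of that span, within a point of its end. Cut in two at their median reaction energy, -30.7 kcal/mol, these steps part so: the more downhill half has its saddle points at a median of 32%, the other half at 36%: 4 points apart, the more downhill half the less far along, but step by step the tie is weak (a correlation of +0.33 between reaction energy and progress; under +0.50): in this class the two halves do not part clearly; this step is of the more downhill half. Beside two other classes computed alike, from the most downhill on, each with its median reaction energy and the median of how far the bonds have come at its saddle points: an intramolecular Diels-Alder reaction, 166 steps: -36.3 kcal/mol, 35%; this step's class, 342 steps: -30.7 kcal/mol, 34%; a loss of dihydrogen from a cyclohexa-1,4-diene to an arene, 45 steps: -3.4 kcal/mol, 47%. Within 7 points of the median of this step's class: there lie eight of ten or more of its steps, and so much a next step of the class has to allow for.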